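Look at the drawing and ask which bonds have to be made and broken: `C[N:9]=[C:1]=O.O[C:2](O)=[O:4]>>C[N:9]1[C:1](=O)[O:4][C:2]1(O)O`. The class of this step gathers steps that start from two molecules, drawn from a public data set and recomputed at one level, in each of which, as here, a carbon-nitrogen bond forms, a carbon-oxygen bond forms, a carbon-nitrogen double bond becomes a single bond and a carbon-oxygen double bond becomes a single bond. The sorting looks at the changing bonds and at which of them share an atom, at nothing beyond in the molecules; the members hold up to 9 non-hydrogen atoms.

Start with the labels. N9-C2 forms, and C1-O4 forms. C2-O4 drops to a single bond, and N9-C1 drops to a single bond. Does any bond break outright? None does: the two bonds that change their order each remain as a single bond.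

What are you starting from? One molecule is methyl isocyanate. Its nitrogen, N9, bears a methyl group and a double bond to C1, and C1 bears a second double bond, to an oxygen atom. The other molecule is carbonic acid, where C2 bears two hydroxyl groups and a double bond to O4.

Which atoms meet? Take each molecule's double bond in turn. The isocyanate offers N9 and C1, and the acid offers C2 and O4. Nitrogen goes to the acid's carbon, and the acid's oxygen goes to the isocyanate's carbon.

What is new in the product? A ring of four atoms, in which N9 and O4 each link C1 to C2. N9 now bears three single bonds, C1 keeps a double bond to its outer oxygen, and C2 bears four single bonds, two of them to hydroxyl groups.

In this class two molecules meet at the saddle point; level, geometries and harmonic frequencies: B3LYP-D3(BJ)/def2-SVP; ideal gases, 298.15 K, 1 atm each; barriers count from the separated molecules. The Gibbs free energy of activation is the electronic barrier plus the changes in zero-point energy and thermal enthalpy, plus the entropy term, which is minus the temperature times the change in entropy. This step's barrier goes from 31.5 kcal/mol in electronic energy to 43.8 kcal/mol in free energy: by +12.3 kcal/mol. By itself the entropy term is +12.5 kcal/mol: two molecules that moved freely are one unit at the saddle point, and that motion is now vibration. In the 46 steps counted for this class the median correction is +14.1 kcal/mol, four in five from +12.8 kcal/mol to +15.1 kcal/mol; this step's correction lies under that range. With only the electronic barrier of a further step in hand: add 14.1 kcal/mol, keep 1.3 kcal/mol as margin; at least four of five counted steps lay inside. 31.5 kcal/mol plus 14.1 kcal/mol makes 45.6 kcal/mol; computed: 43.8 kcal/mol; the gap, 1.8 kcal/mol, lies outside the margin.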